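The case discussed here pairs two small molecules, and the drawn structures already say a good deal about the atoms that react. In `C[CH:6]=[N+:9]=[N-:5]`, C6 carries a methyl group and one hydrogen and is joined to N9, the central nitrogen, which bears the positive formal charge; the terminal N5 bears the negative one. In `COC(=O)C[C:8]#[C:7]C`, the triple bond C8-C7 has a methyl group on C7, and on C8 a methylene group that leads to the methyl ester. Both carbons of the triple bond are substituted, and neither carries a hydrogen. The ester group stands one atom away from C8 and is attached directly to neither alkyne carbon.

The step as drawn is `C[CH:6]=[N+:9]=[N-:5].COC(=O)C[C:8]#[C:7]C>>COC(=O)C[C:8]1=[C:7](C)[N:5]=[N:9][C@H:6]1C`. As drawn, from left to right, this step is a 1,3-dipolar cycloaddition of a diazo compound to an alkyne.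

Reading the two sides against each other, two bonds form, C6-C8 and N5-C7. Each joins an atom of one partner to an atom of the other: C6 and N5 come from the diazo compound, C8 and C7 from the alkyne. C6-N9 drops to a single bond, and C8-C7 drops to a double bond. The drawn product has a five-membered ring and carries no formal charges. Its ring keeps the methyl group on C6, the methyl group on C7 and the methylene group with the ester on C8.

What remains open concerns the path between these two structures. The setting, unless another is named: electronic energy, B3LYP-D3(BJ)/def2-SVP, the gas phase; a barrier is measured from the complex of the two partners. The bond orders are of Wiberg's kind, in the IAO basis and the charges are IAO charges.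

The pairs of atoms to look at are C6 with C8 and N5 with C7. Once 24% of the stretch of the path in which the bonds change lies behind, the electronic energy at B3LYP-D3(BJ)/def2-SVP in the gas phase has come to 18.1 kcal/mol above the complex of the two partners; C6-C8 measures 2.35 Å (bond order 0.21), N5-C7 measures 2.41 Å (0.18).

Where does the transition state lie? The transition state is reached at 30% of the stretch of the path in which the bonds change.

How high does it stand? The calculation gives the step a barrier of 18.6 kcal/mol above the complex of the two partners, in electronic energy at B3LYP-D3(BJ)/def2-SVP in the gas phase. Beside it stands a barrier of 20.5 kcal/mol above the complex of the two partners, in electronic energy at ωB97M-V/def2-TZVP//B3LYP-D3(BJ)/def2-SVP in the gas phase.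

How far have the two forming bonds come at the transition state? At the transition state the two forming bonds stand, on average, at 25% of their change in bond order; under 40% counts as early and over 60% as late, so it is early; the per cent of the stretch measures something else, the place on the way. The path has a single stage.

C6-C8 and N5-C7 are again the bonds to look at. Once 73% of the stretch of the path in which the bonds change lies behind, the electronic energy at B3LYP-D3(BJ)/def2-SVP in the gas phase has come to 13.1 kcal/mol below the complex of the two partners; C6-C8 measures 1.72 Å (bond order 0.87), N5-C7 measures 1.90 Å (0.73).

The path goes on beyond the point at 73% of that stretch: the energy there is still 37.6 kcal/mol above the minimum at the product end of the path. The step comes out with a -50.7 kcal/mol reaction energy between the minima at the two ends of the path, in electronic energy at B3LYP-D3(BJ)/def2-SVP in the gas phase.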